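`CO[c:3]1[cH:8][cH:5]o[cH:1]1.COC(=O)[CH:4]=[O:6]`

The methoxy group stands on C3 of the furan `CO[c:3]1[cH:8][cH:5]o[cH:1]1`, and C3 is bonded directly to C1, one of the two ring carbons that flank the ring oxygen. C1 carries one hydrogen and no other substituent. The other carbon beside the ring oxygen, C5, also carries one hydrogen, and so does C8, which links C5 to C3. The second molecule, `COC(=O)[CH:4]=[O:6]`, is a methyl ester attached directly to an aldehyde group. C4 is the aldehyde carbon and holds one hydrogen and the ester group; O6 is its oxygen. The ester group thus sits directly on a reacting atom, whereas the methoxy group sits on C3, an atom that receives no new partner.

The aldehyde group adds across the furan ring at the two carbons flanking the ring oxygen: a new bond C1-C4 forms between C1 and the aldehyde carbon, and a new bond C5-O6 forms between C5 and the aldehyde oxygen. In the same step, C4-O6, C1-C3 and C8-C5 each drop to a single bond, and C3-C8 rises to a double bond. The transition state is exo, and its reacting atoms form a ring of six atoms.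

The product, `COC(=O)[C@H:4]1[O:6][C@@H:5]2[CH:8]=[C:3](OC)[C@H:1]1O2`, is a bridged bicycle with C1 and C5 as its bridgeheads. Three bridges run between them: the former ring oxygen alone, C3 and C8 joined by the double bond, and C4 and O6. The methoxy group remains on C3, now an alkene carbon bonded to C1. The ester group remains on C4, which is bonded to C1 and O6 and keeps its hydrogen. C1 thus has both substituted carbons as neighbours, and C5 carries two oxygens, the former ring oxygen and O6.

For this reaction's class there is a card, counted over 32 reactions that we computed ourselves; as drawn, each is a hetero-Diels-Alder reaction of a diene with a heterodienophile, and each has a path that joins its two ends; all of them are computed here along the path that takes the exo approach, and pair a furan with an aliphatic aldehyde. A barrier counts from the separated molecules; all energies are electronic, at ωB97M-V/def2-TZVP//B3LYP-D3(BJ)/def2-SVP in the gas phase. Eight of ten barriers of the card lie between 15.7 kcal/mol and 29.3 kcal/mol; the median is 26.4 kcal/mol. The card's test on itself: each member is left out in turn and given the median of the others; the mean absolute error is 4.7 kcal/mol, and 38% of the estimates lie within two kcal/mol. Left out in its turn, this reaction is given 26.5 kcal/mol. Calculated, the barrier is 13.0 kcal/mol. Among the card's barriers this one lies under the lower end of the span that holds eight of ten. The estimate came out 13.5 kcal/mol too high, a miss larger than the card's mean error of 4.7 kcal/mol. At the saddle point, C1-C4: between 1.82 Å and 1.96 Å in eight of ten of the card's reactions, 1.87 Å by the card's estimate, 1.82 Å in the calculation; C5-O6: between 1.90 Å and 2.10 Å in eight of ten of the card's reactions, 2.01 Å by the card's estimate, 2.02 Å in the calculation. Judged by how far the bond changes have come, the transition state is central.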